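Six atoms make up the ring in which the bonds change, and they can be picked out of `CS[C:4](=[S:1])[O:9][CH2:6]/[CH:2]=[CH:7]/OC(C)(C)C>>CS[C:4]([S:1][C@H:7](OC(C)(C)C)[CH:2]=[CH2:6])=[O:9]`: S1, C4, O9, C6, C2 and C7. Read round that ring on the left-hand side. S1 is double-bonded to C4, C4 also carries a methylthio group and O9, O9 is tied to the methylene carbon C6, C6 is tied to C2, and C2 is double-bonded to C7, which bears the tert-butoxy group. S1 and C7 are the two ends of this chain, so joining them closes the ring. On the right-hand side, S1-C7 forms and O9-C6 breaks. The double bonds shift as well: C4-O9 rises to a double bond, S1-C4 drops to a single bond, C6-C2 rises to a double bond, and C2-C7 drops to a single bond. The thiocarbonyl group has become a carbonyl group, and the alkene now sits at the end of the chain as a vinyl group on C7.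

The step drawn here, read from left to right, is a [3,3] rearrangement of an O-allylic thiono compound to the S-allylic thiolo compound, drawn as one step.

In the calculation, the saddle point has these six atoms roughly as in the boat form of cyclohexane, not as in its chair form.

Anyone planning to use this step wants one figure for the climb, and that is where the questions start. How high is the barrier? From which point is it counted? How far does the figure move when the method changes on the same structures, and how far when a solvent surrounds the molecule?

For a working figure, here the level is ωB97M-V/def2-TZVP//B3LYP-D3(BJ)/def2-SVP in the gas phase, energies are told in electronic energy and a barrier is measured from the reactant at its lowest located minimum, save where something else is named. The calculation puts the climb at a barrier that comes to 21.1 kcal/mol in electronic energy above the reactant at its lowest located minimum at ωB97M-V/def2-TZVP//B3LYP-D3(BJ)/def2-SVP in the gas phase. The minimum at the reactant end of the path is a starting point of its own, and from there the step has a barrier that comes to 21.1 kcal/mol in electronic energy above the minimum at the reactant end of the path at ωB97M-V/def2-TZVP//B3LYP-D3(BJ)/def2-SVP in the gas phase.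

Now keep the structures and swap the method. Keeping the structures of the saddle point and of the minima on both sides as B3LYP-D3(BJ)/def2-SVP gave them, the barrier in electronic energy above the reactant at its lowest located minimum in the gas phase is 15.9 kcal/mol at B3LYP-D3(BJ)/def2-SVP, 21.6 kcal/mol at M06-2X/6-311+G(d,p), 19.7 kcal/mol at PBE0-D3(BJ)/def2-SVP and 21.1 kcal/mol at ωB97M-V/def2-TZVP. Set against the method that supplied the structures, from B3LYP-D3(BJ)/def2-SVP to M06-2X/6-311+G(d,p)//B3LYP-D3(BJ)/def2-SVP the barrier, counted from the reactant at its lowest located minimum, rises by 5.7 kcal/mol; both barriers are in electronic energy in the gas phase. On the same comparison, from B3LYP-D3(BJ)/def2-SVP to PBE0-D3(BJ)/def2-SVP//B3LYP-D3(BJ)/def2-SVP the barrier, counted from the reactant at its lowest located minimum, rises by 3.8 kcal/mol; both barriers are in electronic energy in the gas phase.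

The surroundings come last, and here each solvent appears in two continuum treatments. Going from the gas phase to a conductor-like polarizable continuum model of toluene at B3LYP-D3(BJ)/def2-SVP, in electronic energy, lowers the barrier, counted from the reactant at its lowest located minimum, by 2.0 kcal/mol. With the second treatment of that solvent, going from the gas phase to the SMD (solvation model based on density) continuum model of toluene at B3LYP-D3(BJ)/def2-SVP, in electronic energy, lowers the barrier, counted from the reactant at its lowest located minimum, by 1.4 kcal/mol. The other solvent gets the same two treatments. Going from the gas phase to a conductor-like polarizable continuum model of acetonitrile at B3LYP-D3(BJ)/def2-SVP, in electronic energy, lowers the barrier, counted from the reactant at its lowest located minimum, by 3.8 kcal/mol. In its second treatment, going from the gas phase to the SMD (solvation model based on density) continuum model of acetonitrile at B3LYP-D3(BJ)/def2-SVP, in electronic energy, lowers the barrier, counted from the reactant at its lowest located minimum, by 3.2 kcal/mol.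

Where does the step lead? The step shows a reaction energy that comes to -3.0 kcal/mol in electronic energy between the minima at the two ends of the path at B3LYP-D3(BJ)/def2-SVP in the gas phase. The step has a reaction energy that comes to -3.8 kcal/mol in electronic energy between the minima at the two ends of the path at ωB97M-V/def2-TZVP//B3LYP-D3(BJ)/def2-SVP in the gas phase.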